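How far along its path does the saddle point of this sulfur dioxide loss lie, and does it stand where the rest of its class stands?

Let us take that slowly, and begin at the reactant end of the path, where every bond is still as drawn. The whole change, with the reacting atoms labelled, is `COc1ccc([C:2]2=[C:9](C)[CH2:4][S@@:1](=O)[O:7][CH2:5]2)cc1>>COc1ccc([C:2]([C:9](C)=[CH2:4])=[CH2:5])cc1.O=[S:1]=[O:7]`. The step drawn here, read from left to right, is a retro-hetero-Diels-Alder loss of sulfur dioxide from a sultine to a diene.

Go round the sultine atom by atom. Its six-membered ring runs from C2 to C9, on to C4, S1 and O7, then to C5, and back to C2. C2 and C9 share the one carbon-carbon double bond of the ring. C2 carries a para-methoxyphenyl group, and C9 carries a methyl group. C4 and C5 are both methylene carbons: C4 is bonded to C9 and S1, and C5 is bonded to C2 and O7. S1 is bonded to C4 and O7 and holds a further oxygen by a double bond; that oxygen has no label, and its bond is not among those that change.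

Now look at the right-hand side. Two molecules stand there: the diene, with C5 and C4 as its methylene ends, the aryl group still on C2 and the methyl group still on C9; and sulfur dioxide, made of S1, O7 and the unlabelled oxygen.

Reading across, two bonds must break. C4-S1 ties the carbon chain to sulfur at one end, and C5-O7 ties it to oxygen at the other. Losing both frees the chain of four carbons from the sulfur dioxide unit. Nothing new is joined, for every pair of atoms bonded on the right is already bonded in the sultine. What remains is a change of order in three bonds upward and one downward. C4-C9 rises to a double bond, C2-C5 rises to a double bond, and O7-S1 rises to a double bond. C9-C2 drops to a single bond. At the saddle point the reacting atoms form a ring of six atoms, exo in shape.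

At B3LYP-D3(BJ)/def2-SVP in the gas phase: electronic energies, counted from the minimum at the reactant end of the path; a bond's progress is the share made of its change in Wiberg bond order between the path's two ends. The step has a barrier of 19.5 kcal/mol and a reaction energy of +6.9 kcal/mol. The saddle point in numbers: C4-S1 2.31 Å (bond order 0.41) and C5-O7 1.96 Å (bond order 0.41). At the saddle point the two breaking bonds have come 54% of their way on the mean; its class, 85 steps computed alike, has a median of 55%, with eight of ten from 52% to 57%: this step lies inside that span. Cut in two at their median reaction energy, +7.3 kcal/mol, these steps part so: the less uphill half has its saddle points at a median of 54%, the other half at 57%: in this class the bonds have come less far at the saddle points of the less uphill steps; this step is of the less uphill half. Three classes, computed alike and ordered by their median reaction energies, each with that median and, behind it, the median of how far the bonds have come at its saddle points: 112 steps of the kind an addition of a singlet carbene to an alkyne (a cyclopropene forms): -65.7 kcal/mol, 25%; 131 steps of the kind a transfer of two hydrogens from formic acid to a carbonyl group, drawn as one step: -17.1 kcal/mol, 42%; this step's own class, 85 steps: +7.3 kcal/mol, 55%. Within 3 points of the median of this step's class: there lie eight of ten or more of its steps, and so much a next step of the class has to allow for; less far the less uphill that next step is.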